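`CC(C)(C)[S-:6].COC[CH2:5][Br:4]`

Let us start with the bonds. S6-C5 forms and C5-Br4 breaks, and nothing else in the drawing changes. On the board we have the thiolate `CC(C)(C)[S-:6]`, with its formal negative charge on S6, and the bromide `COC[CH2:5][Br:4]`, where C5 is a methylene carbon that carries Br4 and sits one carbon away from the ether oxygen. On the other side stand the thioether `COC[CH2:5][S:6]C(C)(C)C` and `[Br-:4]`, so the charge ends up on Br4.

Now we ask the question that sounds simple. How high is the barrier of this step? And which barrier do we mean when we say that?

We need a convention before any value goes on the board: unless something else is named, an energy here is an electronic energy at ωB97M-V/def2-TZVP on geometries from B3LYP-D3(BJ)/ma-def2-SVP (with p functions on hydrogen) in a conductor-like polarizable continuum model of acetonitrile, and a barrier is counted from the separated molecules; the geometries were optimised in that medium too.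

In that convention the saddle point comes out with a 10.7 kcal/mol barrier in electronic energy above the separated molecules at ωB97M-V/def2-TZVP//B3LYP-D3(BJ)/ma-def2-SVP (with p functions on hydrogen) in a conductor-like polarizable continuum model of acetonitrile. This is our starting value, and we now walk through the kinds of energy one at a time.

Zero-point energy is the vibrational energy that a molecule keeps even in its lowest quantum state, because its atoms are never quite at rest. What does this term do here? In the calculation, going from electronic energy to electronic energy with zero-point energy at B3LYP-D3(BJ)/ma-def2-SVP (with p functions on hydrogen) in a conductor-like polarizable continuum model of acetonitrile moves the barrier, counted from the separated molecules, by 0.2 kcal/mol, which counts as about the same.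

Then comes the enthalpy, and the computed frequencies say that going from electronic energy to enthalpy at B3LYP-D3(BJ)/ma-def2-SVP (with p functions on hydrogen) in a conductor-like polarizable continuum model of acetonitrile moves the barrier, counted from the separated molecules, by 0.2 kcal/mol, which counts as about the same.

What happens when we move on to free energy? Here two molecules become one saddle point, and we let the calculation speak: going from electronic energy to free energy (harmonic, 1 atm) at B3LYP-D3(BJ)/ma-def2-SVP (with p functions on hydrogen) in a conductor-like polarizable continuum model of acetonitrile raises the barrier, counted from the separated molecules, by 9.4 kcal/mol. With the harmonic treatment we write down a 20.1 kcal/mol barrier in free energy (harmonic, 1 atm) above the separated molecules at ωB97M-V/def2-TZVP//B3LYP-D3(BJ)/ma-def2-SVP (with p functions on hydrogen) in a conductor-like polarizable continuum model of acetonitrile.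

How are the low modes treated? If we change that treatment and keep the standard state, we obtain a 22.0 kcal/mol barrier in free energy (low modes after Grimme, 1 atm) above the separated molecules at ωB97M-V/def2-TZVP//B3LYP-D3(BJ)/ma-def2-SVP (with p functions on hydrogen) in a conductor-like polarizable continuum model of acetonitrile.

The standard state remains. Which concentration do we take as reference for the two partners? For the harmonic treatment, going from electronic energy to free energy (harmonic, 1 M) at B3LYP-D3(BJ)/ma-def2-SVP (with p functions on hydrogen) in a conductor-like polarizable continuum model of acetonitrile raises the barrier, counted from the separated molecules, by 7.5 kcal/mol. With both choices changed, the same saddle point is quoted with a 20.1 kcal/mol barrier in free energy (low modes after Grimme, 1 M) above the separated molecules at ωB97M-V/def2-TZVP//B3LYP-D3(BJ)/ma-def2-SVP (with p functions on hydrogen) in a conductor-like polarizable continuum model of acetonitrile.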